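`Cl[C:10]([CH:2]=[C:1]=[O:6])=[O:7].CCO[C:3]#[CH:5]>>CCO[c:3]1[o:7][c:10](Cl)[cH:2][c:1](=[O:6])[cH:5]1`

`Cl[C:10]([CH:2]=[C:1]=[O:6])=[O:7].C[Si](C)(C)[C:3]#[CH:5]>>C[Si](C)(C)[c:3]1[o:7][c:10](Cl)[cH:2][c:1](=[O:6])[cH:5]1`

Taken from left to right as drawn, the one reaction is a [4+2] cycloaddition of an alpha-oxoketene with an alkyne to a 4H-pyran-4-one and so is the other.

Both reactions use the same alpha-oxoketene on the left-hand side, `[O:6]=[C:1]=[CH:2][C:10](=[O:7])Cl`: a three-carbon chain with the ketene carbon C1 at one end and, at the other, C10, which carries chlorine and the carbonyl oxygen O7. Its partner on that side is a terminal alkyne, with hydrogen on C5 and a substituent on C3. The right-hand side of each reaction is one molecule built around a six-membered ring. Two bonds are new there, O7-C3 and C1-C5, and they close the ring O7, C3, C5, C1, C2, C10. No pair of bonded atoms comes apart; the bonds that are gone are multiple bonds. O7-C10 drops to a single bond, C2-C1 drops to a single bond, and C10-C2 rises to a double bond. C3-C5 is drawn triple on the left and double on the right. The one group that is changed sits on C3: the ethoxy member has an ethoxy group, attached through its oxygen, and the trimethylsilyl member has a trimethylsilyl group, attached through silicon. On both sides of both reactions that group stands directly on C3, an atom whose bonds change.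

What is compared throughout is the electronic reaction energy in the gas phase; for both members the reaction energy is taken between the separate, relaxed molecules of the two sides, right-hand side less left-hand side; reactants and products keep the structures optimised at B3LYP-D3(BJ)/def2-SVP, at whichever level their energy is computed; two reaction energies within 1.0 kcal/mol of each other are too close to call; otherwise the more negative one is named as the lower.

The ethoxy member's reaction energy at M06-2X/def2-TZVP amounts to -59.0 kcal/mol, the trimethylsilyl member's to -39.7 kcal/mol: a difference of 19.3 kcal/mol, and the ethoxy member lies lower.

At ωB97M-V/def2-TZVP the reaction energy of the ethoxy member is -59.4 kcal/mol and that of the trimethylsilyl member -39.3 kcal/mol; the two differ by 20.1 kcal/mol, with the ethoxy member the lower.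

On paper, the trimethylsilyl member's reaction forwards and the ethoxy member's backwards add up to an exchange, whose energy is the trimethylsilyl member's reaction energy less the ethoxy member's.

On going from M06-2X/def2-TZVP to ωB97M-V/def2-TZVP the reaction energy of the ethoxy member shifts by -0.4 kcal/mol, the one of the trimethylsilyl member by +0.4 kcal/mol; that takes the difference from +19.3 kcal/mol to +20.1 kcal/mol: a change of 0.8 kcal/mol.

From 229 reactions of this class 333 pairs were formed and counted: a reaction energy shifts by 0.5 kcal/mol in the median, a difference by 0.3 kcal/mol (sizes only); eight in ten differences change by 0.6 kcal/mol at most; a lower member can be named at M06-2X/def2-TZVP in 214 pairs: at ωB97M-V/def2-TZVP the same member is lower in 202, the other in none, and the call is too close in 12; this pair is part of that count.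

If the pair is a new one of this class, take the difference at ωB97M-V/def2-TZVP to be its value at M06-2X/def2-TZVP: within 0.6 kcal/mol of that value eight times out of ten; the lower member stays the lower in 202 of 214 pairs that can be ranked; for a single reaction energy the median shift is 0.5 kcal/mol, above the difference's 0.3 kcal/mol yet under two times that; the accuracy of either level is not what these counts test.

For this pair the rule is off by 0.8 kcal/mol, a miss outside the 0.6 kcal/mol that covers eight pairs in ten; at M06-2X/def2-TZVP as at ωB97M-V/def2-TZVP, the lower reaction energy belongs to the ethoxy member.

How often such an estimate holds was counted on some computed cases of the class; for further cases it may hold less often.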